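In the reaction as drawn, `C[C:6](=O)[O:4]/[CH:8]=[CH:9]\[CH:7]=[N:3]\c1ccc(C(F)(F)F)cc1>>C[C:6](=O)[N:3](c1ccc(C(F)(F)F)cc1)/[CH:7]=[CH:9]\[CH:8]=[O:4]`, an acetyl group sits on O4 and a phenyl ring sits on N3, with a trifluoromethyl group para to N3 on that ring. As drawn, from left to right, this step is a 1,5-shift of an acyl group from oxygen to nitrogen. The reactant holds these two groups at the ends of an open chain of five heavy atoms: O4, C8, C9, C7 and N3. O4 is the ester oxygen of an enol acetate, bonded to C8 and to the acyl carbon C6, which also bears a methyl group and a carbonyl oxygen. C8 and C9 each carry one hydrogen and share a double bond, drawn with O4 and C7 cis. C7 also carries one hydrogen and is joined to C9 by a single bond and to N3 by the double bond of an imine, drawn with the aryl ring trans to C9. Between the two structures, the N3-C6 bond forms and the O4-C6 bond breaks. The methyl group and the carbonyl oxygen stay on C6, and the aryl ring stays on N3. Along the chain, the N3-C7 bond drops to a single bond, the C7-C9 bond rises to a double bond, the C9-C8 bond drops to a single bond, and the C8-O4 bond rises to a double bond. In the product `C[C:6](=O)[N:3](/[CH:7]=[CH:9]\[CH:8]=[O:4])c1ccc(C(F)(F)F)cc1`, N3 bears the acetyl group, the aryl ring and C7; O4 is the carbonyl oxygen of an aldehyde at C8; and the C7-C9 double bond is drawn with N3 and C8 cis. The geometries come from B3LYP-D3(BJ)/def2-SVP; the barriers, electronic energies in the gas phase, count from the reactant at its lowest located minimum. Between B3LYP-D3(BJ)/def2-SVP and B3LYP-D3(BJ)/def2-TZVP this step's barrier moves by +2.3 kcal/mol: from 13.5 kcal/mol to 15.8 kcal/mol. Eight of ten of the 96 steps of its class computed alike show a move between +0.8 kcal/mol and +2.5 kcal/mol, with a median of +1.9 kcal/mol: this step lies inside that span. In eight of ten or more of these steps the class's median, added to the barrier at B3LYP-D3(BJ)/def2-SVP, gave the barrier at B3LYP-D3(BJ)/def2-TZVP to within 1.1 kcal/mol: on a next step of the class computed alike allow for that much. For this step too the sum came within the allowance: 15.4 kcal/mol, 0.4 kcal/mol from its barrier at B3LYP-D3(BJ)/def2-TZVP; without the median added the miss is 2.3 kcal/mol; this step is itself among the 96 steps counted.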